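What could the forecaster see, and what could it not? It could see the structures, the bonds that change, the level and the medium, and it could see no number from the calculation. The drawn reaction is `[CH:8]#[N+:1][NH-:6].c1cc([C:7]#[CH:3])co1>>c1cc(-[c:7]2[nH:6][n:1][cH:8][cH:3]2)co1`. As drawn, from left to right, this step is a 1,3-dipolar cycloaddition of a nitrile imine to an alkyne. Partner A is `[CH:8]#[N+:1][NH-:6]`, which bears N1, N6 and C8, and partner B is `[CH:3]#[C:7]c1ccoc1`, which bears C3 and C7.

What can be read off the drawing alone? N1 stands between C8 and N6 in partner A. In partner B, C3 is the terminal carbon of the triple bond, and C7 is the carbon that carries the furan ring. C8-C3 and N6-C7 must form, so a ring of five atoms closes, made of C3, C7, N6, N1 and C8.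

Where on the path should the transition state lie? The forecaster reasoned that the new ring would make the step strongly downhill. It thought the product so stabilized that both forming bonds should still be long at the transition state. It concluded that the transition state would be early.

Should the two forming bonds then be alike? The forecaster judged C8 the more electrophilic end of partner A and N6 the more nucleophilic one. It reasoned that the furyl group would build electron density on C3 and shield C7. C8-C3 was expected to be the shorter of the two, and N6-C7 was expected to stay longer. The forecaster concluded with a figure for each.

How high should the climb be? The forecaster thought the dipole reactive and the terminal alkyne a good partner, so it expected the intrinsic barrier to stay down. It expected the pairing of nitrogen with the substituted carbon to add a penalty, and it expected conjugation from the furyl group to offset part of that penalty. It concluded with a single figure for the electronic barrier.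

So the first thing to check is the geometry of the saddle point. The optimised structure has C8-C3 measuring 2.30 Å at the transition state. The forecast of 2.20 Å for C8-C3 is 0.10 Å shorter than the calculated value and counts as a hit. For the other new bond, the same structure has N6-C7 measuring 2.49 Å. The forecast of 2.45 Å for N6-C7 is 0.04 Å shorter than the calculated value and counts as a hit.

A distance means little without its end point. For scale, the path closes with C8-C3 measuring 1.42 Å at the product end of the path and N6-C7 measuring 1.37 Å.

Distances alone leave open how much bonding exists at the saddle point, so a second measure is needed. Here, by bond order is meant the Wiberg bond order in the IAO basis, by charge the IAO charge, at B3LYP-D3(BJ)/def2-SVP. The calculation finds a C8-C3 bond order of 0.25 at the transition state and an N6-C7 bond order of 0.17. The bonds of the two partners belong in the same account, and the saddle point carries an N1-N6 bond order of 1.50, a C8-N1 bond order of 2.14 and a C3-C7 bond order of 2.58.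

How far along is that, measured against the whole change? C8-C3 has made 18% of its change in bond order, and N6-C7 has made 14% of its change in bond order. C8-C3 and N6-C7 are about equally far along at the transition state, with a synchronicity of 0.86 at the transition state. On average the two forming bonds stand at 16% of their change in bond order at the transition state. The blind forecast that the transition state would be early holds: the transition state is early.

Only the energies remain to be asked about. The level is ωB97M-V/def2-TZVP//B3LYP-D3(BJ)/def2-SVP in the gas phase, the energies are given in electronic energy and a barrier is counted from the separated molecules, unless something else is named.

What is the whole step worth? The two sides stand apart by a reaction energy that comes to -110.9 kcal/mol in electronic energy between the separate, relaxed molecules of the two sides at ωB97M-V/def2-TZVP//B3LYP-D3(BJ)/def2-SVP in the gas phase.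

Which pair of frontier orbitals stands closer? The gap from the HOMO of partner B to the LUMO of partner A at B3LYP-D3(BJ)/def2-SVP, 5.7 eV, is smaller than the gap from the HOMO of partner A to the LUMO of partner B at B3LYP-D3(BJ)/def2-SVP, 6.0 eV.

What does it cost to bring the partners into shape, and what comes back? The 9.8 kcal/mol of electronic energy to distort partner A, the 6.0 kcal/mol of electronic energy to distort partner B and the electronic interaction energy of -10.0 kcal/mol between them add up to the barrier of 5.8 kcal/mol in electronic energy above the separated molecules at B3LYP-D3(BJ)/def2-SVP in the gas phase.

That leaves the figure the forecast must face. The calculation arrives at a barrier that comes to 9.1 kcal/mol in electronic energy above the separated molecules at ωB97M-V/def2-TZVP//B3LYP-D3(BJ)/def2-SVP in the gas phase. The blind forecast of 13.0 kcal/mol for the barrier in electronic energy above the separated molecules at ωB97M-V/def2-TZVP//B3LYP-D3(BJ)/def2-SVP in the gas phase lies 3.9 kcal/mol over the calculated value.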